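The forecaster thought first of a ring closure when it saw `C=C/C(O)=[NH+]\[CH2-]` set beside `OC1=CCCN1`. In the labelled open chain `O/[C:4]([CH:7]=[CH2:6])=[NH+:1]/[CH2-:5]`, the methylene carbon C5 carries a formal negative charge and is bonded to N1, which carries the formal positive charge. N1 is doubly bonded to C4. C4 bears the hydroxy group and the vinyl group made of C7 and C6. The product is a ring of five atoms, and the only bond that has to be made to reach it is C5-C6, the new bond between the two chain ends. As drawn, C6-C7 and C4-N1 drop to single bonds and C4-C7 rises to a double bond, while the formal charges on N1 and C5 are gone in the ring.

The forecaster reasoned that the loss of charge separation and the making of the ring should render the step strongly exothermic. It reasoned that a closure of this kind would have only a low barrier to cross. The forecaster assumed that the five reacting atoms would already lie close to the arrangement needed, so that bringing the two ends into contact should demand a small distortion. The forecaster concluded that the new bond would still be long at the saddle point, beyond a finished single bond yet within the range where bonding should already be developing. The forecaster pictured a transition state that would look like the open chain and would come early on the path.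

The geometry comes before the energies. The reacting atoms form a ring of five atoms at the transition state, which is characterised by a single imaginary frequency of 363i cm-1, and the path runs in one stage. For the distance between the two chain ends, the calculation gives a C5-C6 distance of 2.53 Å at the transition state. On this length, the forecast of 2.25 Å for C5-C6 came out 0.28 Å too short. For reference, the finished ring shows a C5-C6 distance of 1.55 Å at the product end of the path.

How far the bonding has reorganised at that point is a matter of bond orders, and a convention is needed: by bond order is meant the Wiberg bond order in the IAO basis, by charge the IAO charge, at B3LYP-D3(BJ)/def2-SVP. The calculation gives a C5-C6 bond order of 0.44 at the transition state and a C5-N1 bond order of 1.24. Within the former vinyl unit and its link to C4 it gives a C6-C7 bond order of 1.47 and a C4-C7 bond order of 1.40. Expressed as progress, C5-C6 has made 31% of its change in bond order. The charges on the two carbons that join can be followed as well. The calculation places -0.35 e on C5 at the reactant end of the path and -0.35 e on C6. At the saddle point it places -0.31 e on C5 at the transition state and -0.32 e on C6. On the position of the saddle point along the path, the blind forecast that the transition state would be early holds: the saddle point is early.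

The energies remain, and they too need their convention: unless something else is named, an energy here is an electronic energy at ωB97M-V/def2-TZVP on geometries from B3LYP-D3(BJ)/def2-SVP in the gas phase, and a barrier is counted from the minimum at the reactant end of the path. For the overall change from open chain to ring, the calculation gives a reaction energy of -50.8 kcal/mol in electronic energy between the minima at the two ends of the path at ωB97M-V/def2-TZVP//B3LYP-D3(BJ)/def2-SVP in the gas phase. For the climb to the saddle point it gives a barrier of 6.6 kcal/mol in electronic energy above the minimum at the reactant end of the path at ωB97M-V/def2-TZVP//B3LYP-D3(BJ)/def2-SVP in the gas phase. On this height, the blind forecast of 9.0 kcal/mol for the barrier in electronic energy above the minimum at the reactant end of the path at ωB97M-V/def2-TZVP//B3LYP-D3(BJ)/def2-SVP in the gas phase came out 2.4 kcal/mol too high.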